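The reaction as drawn, `C[Si](C)(C)[C:9]1=[C:2](Cl)[C:7](=[O:3])[C:10](=[O:5])[O:8]1>>C[Si](C)(C)[C:9]([C:2](Cl)=[C:7]=[O:3])=[O:8].[C-:10]#[O+:5]`, has a trimethylsilyl group on C9 and a chlorine atom on C2, the two ends of the ring's carbon-carbon double bond, while C7 and C10 are neighbouring carbonyl carbons that bear O3 and O5. The step drawn here, read from left to right, is a loss of carbon monoxide from a furan-2,3-dione to an alpha-oxoketene.

The reactant, `C[Si](C)(C)[C:9]1=[C:2](Cl)[C:7](=[O:3])[C:10](=[O:5])[O:8]1`, is a five-membered ring of C9, C2, C7, C10 and O8. O8 is the ring oxygen, bonded to C9 and to C10. C9 carries the trimethylsilyl group, the ring oxygen and the double bond to C2. C2 carries the chlorine and has a single bond to C7. C7 bears O3 as a carbonyl oxygen and is bonded to C10, which bears O5 and is bonded to O8. C10 thus stands between C7 and O8.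

Two bonds break, O8-C10 and C10-C7, and both are bonds to C10. No bond forms as drawn. With these two breaks the ring opens, and C10 departs with O5 as a separate molecule, `[C-:10]#[O+:5]`, drawn with a negative formal charge on C10 and a positive one on O5. C10-O5 rises to a triple bond. Three other bonds change order in the drawn structures: O8-C9 rises to a double bond, C7-C2 rises to a double bond and C2-C9 drops to a single bond. C7-O3 is drawn as a double bond on both sides. In the other product, `C[Si](C)(C)[C:9](=[O:8])[C:2](Cl)=[C:7]=[O:3]`, C9 is a carbonyl carbon that bears the trimethylsilyl group, and the ketene unit runs from the chlorine-bearing C2 through C7 to O3.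

On geometries from B3LYP-D3(BJ)/def2-SVP throughout: electronic energies in the gas phase, with barriers from the reactant at its lowest located minimum. This step's barrier reads 33.1 kcal/mol at B3LYP-D3(BJ)/def2-SVP and 30.5 kcal/mol at B3LYP-D3(BJ)/def2-TZVP, a move by -2.6 kcal/mol. That move has a median of -3.4 kcal/mol in its class (219 steps computed alike) and runs from -4.3 kcal/mol to -2.9 kcal/mol in eight of ten: this step lies over the upper end of that span. What to allow for on a next step of this class computed alike: 0.9 kcal/mol around the barrier at B3LYP-D3(BJ)/def2-SVP with the class's median added, as in eight of ten or more of these steps. On this step itself 33.1 kcal/mol with the median added gives 29.7 kcal/mol, 0.8 kcal/mol from the 30.5 kcal/mol at B3LYP-D3(BJ)/def2-TZVP: within that allowance.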